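Which bonds have to be made, and which have to change, in `C/[CH:4]=[S+:1]/[O-:7].C=CC(=O)[CH:8]=[CH2:6]>>C=CC(=O)[C@H:8]1[C@H:4](C)[S:1][O:7][CH2:6]1`? Two bonds form, C4-C8 and O7-C6. C4-S1 drops to a single bond, and C8-C6 drops to a single bond. S1-O7 is drawn as a single bond on both sides of the arrow.

The step drawn here, read from left to right, is a 1,3-dipolar cycloaddition of a sulfine (a thiocarbonyl oxide) to an alkene.

What does the sulfine bring to the reacting atoms? In `C/[CH:4]=[S+:1]/[O-:7]` the reacting part runs C4, S1, O7. C4 is double-bonded to S1 and bears a methyl group and one hydrogen. S1 carries the formal positive charge and is bonded to C4 and O7, with no further group on it. O7 carries the formal negative charge and is bonded to S1 alone.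

What does the alkene bring? The molecule `C=CC(=O)[CH:8]=[CH2:6]` is divinyl ketone, a carbonyl group with a vinyl group on each side. One of these two vinyl groups supplies C8 and C6. C6 is a methylene end, bearing two hydrogens. C8 bears one hydrogen and is bonded directly to the carbonyl carbon. The carbonyl group and the other vinyl group are drawn unchanged in the product.

Which end of the sulfine goes to which end of the alkene? The carbon end, C4, is joined to C8, the alkene carbon that bears the carbonyl group. The oxygen end, O7, is joined to C6, the methylene end.

What does the product look like? In `C=CC(=O)[C@@H:8]1[CH2:6][O:7][S:1][C@H:4]1C` the atoms C4, S1, O7, C6 and C8 make up a ring of five atoms, and the formal charges are gone. S1 stands between C4 and O7, and O7 stands between S1 and C6. C4 keeps its methyl group and its hydrogen, and C8 keeps its hydrogen and the carbonyl group, which still carries the other vinyl group. C4 and C8 are neighbouring ring carbons, and each is drawn as a stereocentre.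

What shape do the reacting atoms take at the saddle point? There they form a ring of five atoms, and the calculation has this saddle point as exo, with the carbonyl group s-trans to the reacting C8-C6 double bond.

A bond's progress is the share made of its change in Wiberg bond order from end to end of the path; the energies, electronic, in the gas phase, at B3LYP-D3(BJ)/def2-SVP, count from the complex of the two partners. 12.9 kcal/mol is the barrier, -33.7 kcal/mol the reaction energy. The saddle point in numbers: C4-C8 2.35 Å (bond order 0.30) and O7-C6 1.97 Å (bond order 0.44).

The 299 steps of its class, computed alike, have a median of 37% for how far the two forming bonds have come at the saddle point, and eight of ten lie between 33% and 39%; here it is 38% on the mean: this step lies at the upper edge of that span, within a point of its end. These steps split at their median reaction energy, -30.6 kcal/mol: the more downhill half has its saddle points at a median of 36%, the other half at 38%: in this class the bonds have come less far at the saddle points of the more downhill steps; this step is of the more downhill half. Three classes, computed alike and ordered by their median reaction energies, each with that median and, behind it, the median of how far the bonds have come at its saddle points: 149 steps of the kind a 1,3-dipolar cycloaddition of a nitrile imine to an alkyne: -107.9 kcal/mol, 15%; this step's own class, 299 steps: -30.6 kcal/mol, 37%; 409 steps of the kind a retro-hetero-Diels-Alder loss of carbon dioxide from a 3,6-dihydro-2-pyranone to a diene: -0.4 kcal/mol, 53%. On a next step of this step's class allow for 4 points to either side of the class's median: eight of ten or more of its steps lie within that; less far the more downhill that next step is. A basis as small as def2-SVP describes oxidised sulfur poorly. On the same geometries the more reliable ωB97M-V/def2-TZVP gives this step a barrier of 21.3 kcal/mol and a reaction energy of -28.5 kcal/mol. At ωB97M-V/def2-TZVP the median reaction energy for this step's class would be about -27 kcal/mol in place of -30.6 kcal/mol.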